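What happens to the barrier of this step between propene and methyl acetimidate when it is computed in two different ways, and what do I allow for on a next step of the same kind?

Start with the groups on the reacting atoms in the drawing: `C=[CH:9]C.[H]/N=[C:7](\C)[O:1]C>>C[OH:1].[H]/N=[C:7](\C)[C:9](=C)C`. In this step a carbon-carbon bond forms, a hydrogen-oxygen bond forms, a carbon-hydrogen bond breaks and a carbon-oxygen bond breaks; the steps of its class, steps that start from two molecules, taken from a public data set and computed anew, all share this pattern of bonds between the same elements. For the class it counts which bonds change and which of them share an atom, nothing else in the molecules; no member has more than 10 non-hydrogen atoms.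

One molecule, `C=[CH:9]C`, is propene. Its reacting carbon, C9, is the central carbon of the alkene: it carries H9, a methyl group and a double bond to the methylene end. The other molecule, `[H]/N=[C:7](\C)[O:1]C`, is methyl acetimidate. Its reacting carbon, C7, carries a methyl group, a double bond to a nitrogen that bears one hydrogen, and O1, which in turn carries a methyl group. In this step C9-H9 breaks and C7-O1 breaks, while C7-C9 forms and O1-H9 forms. At the saddle point the reacting atoms C7, C9, H9 and O1 form a ring of four atoms. O1 now bears the former H9, and that gives methanol, `C[OH:1]`. In the other product, `[H]/N=[C:7](\C)[C:9](=C)C`, C7 bears C9 in place of O1, and C9 bears C7 in place of H9.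

On geometries from B3LYP-D3(BJ)/def2-SVP throughout: electronic energies in the gas phase, with barriers from the separated molecules. From B3LYP-D3(BJ)/def2-SVP to ωB97M-V/def2-TZVP this step's barrier goes from 78.3 kcal/mol to 85.9 kcal/mol: by +7.6 kcal/mol. The 72 steps of its class computed alike show +6.3 kcal/mol in the median for that change, eight of ten between +4.5 kcal/mol and +8.4 kcal/mol: this step lies inside that span. With the median of the class added, the barrier at B3LYP-D3(BJ)/def2-SVP met the one at ωB97M-V/def2-TZVP within 2.1 kcal/mol in eight of ten or more of the counted steps; the same sum and allowance serve for a next step computed alike. With nothing added this step's barriers at B3LYP-D3(BJ)/def2-SVP and at ωB97M-V/def2-TZVP lie 7.6 kcal/mol apart; once the median is added the distance is 1.3 kcal/mol (the sum: 84.6 kcal/mol): within the allowance. This step belongs to the 72 steps counted.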